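Bonds to break in `FC(F)(F)[C:5]1=[C:2](Br)[C@@H:1]2CC[C@H:3]1[C:6]2=[O:8]>>[O+:8]#[C-:6].FC(F)(F)[C:5]1=[CH:3]CC[CH:1]=[C:2]1Br`: C1-C6 and C3-C6. The step drawn here, read from left to right, is a cheletropic loss of carbon monoxide from a cyclic ketone to a diene. Left side, one molecule, `[O:8]=[C:6]1[C@H:1]2CC[C@@H:3]1[C:5](C(F)(F)F)=[C:2]2Br`: a bridged bicyclic ketone with seven ring atoms. C6, the carbonyl carbon, is the one-atom bridge between the bridgehead carbons C1 and C3. Leave C6 out and a six-membered ring remains: C1, C2, C5, C3 and two methylene carbons, with a double bond drawn between C2 and C5. Right side, two molecules. One is carbon monoxide, `[C-:6]#[O+:8]`, built from C6 and O8 alone; its C6-O8 bond is drawn triple where the ketone has it double, with a formal negative charge on C6 and a formal positive charge on O8. The other is the diene `FC(F)(F)[C:5]1=[CH:3]CC[CH:1]=[C:2]1Br`, which is that six-membered ring. No new bond joins atoms that were apart on the left; what changes in the ring is bond type. C1-C2 rises to a double bond and C5-C3 rises to a double bond, while C2-C5 drops to a single bond. C1 and C3, the diene's two end carbons, each carry one hydrogen. C2 and C5, its two inner carbons, carry the bromine and the trifluoromethyl group respectively. In this class one molecule becomes two; a reaction energy here is the product side's energy less the reactant side's, taken between the separate, relaxed molecules of the two sides; the geometries, the harmonic frequencies and the energies all come from one level, B3LYP-D3(BJ)/def2-SVP in the gas phase; each species counts as an ideal gas at 1 atm, 298.15 K. In electronic energy the reaction energy is 11.3 kcal/mol, in free energy -3.2 kcal/mol: this step's correction comes to -14.5 kcal/mol. -11.8 kcal/mol is the entropy term by itself: splitting one molecule into two trades vibration for translation and rotation; the rest of the correction, -2.7 kcal/mol, is zero-point energy and thermal enthalpy. For the 8,144 computed steps of whatever class in which one molecule becomes two, the largest with 24 non-hydrogen atoms, the corrections centre on a median of -15.1 kcal/mol, with four in five between -17.1 kcal/mol and -13.3 kcal/mol; where no class is known, take 15.1 kcal/mol off the electronic reaction energy and keep a margin of 2.0 kcal/mol. The margin is too narrow for some kinds of splitting, though, which take off about 18 kcal/mol. -14.8 kcal/mol is the median correction of 454 counted steps of this one class; four in five of them lie from -15.3 kcal/mol to -14.1 kcal/mol; this step lies inside that range. For a further step of the class: take 14.8 kcal/mol off its electronic reaction energy to obtain the one in free energy; margin 0.7 kcal/mol, as far as that range reaches from the median; the two margins come from how far the corrections scatter; the error of the level itself is in neither. Worked on this step, the rule by the count of molecules gives -3.8 kcal/mol; computed: -3.2 kcal/mol; 0.6 kcal/mol apart, inside the count's margin of 2.0 kcal/mol. With the class's median instead, 11.3 kcal/mol less 14.8 kcal/mol makes -3.5 kcal/mol, 0.3 kcal/mol away from the computed -3.2 kcal/mol, inside the class's margin of 0.7 kcal/mol; the nearer estimate is the class's.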